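`C[C:5]1(C)[O:2][CH2:4]1`

Two methyl groups sit on C5, and two hydrogens, one of them H4, sit on the neighbouring ring carbon C4, in the reaction `C[C:5]1(C)[O:2][CH2:4]1>>C[CH:5](C)[O+:2]=[CH-:4]`. A carbon-hydrogen bond forms, a carbon-carbon bond breaks, a carbon-hydrogen bond breaks and a carbon-oxygen single bond becomes a double bond: this step and the other members of its class, steps that start from one molecule, taken from two public data sets and computed anew, share this pattern of bonds. For the class it counts which bonds change and which of them share an atom, nothing else in the molecule; no member has more than 10 non-hydrogen atoms. The reactant is an oxirane, a three-membered ring of one oxygen and two carbons. O2 is the ring oxygen, bonded to both C5 and C4, and these two carbons are also bonded to each other. C5 is a quaternary carbon and bears no hydrogen, whereas C4 is a methylene carbon. The hydrogen H4 changes partner between these two ring carbons: the C4-H4 bond breaks and the C5-H4 bond forms. In the same step the C5-C4 bond breaks, which opens the ring. The C4-O2 bond, drawn single in the reactant, rises to a double bond. The product has no ring: the new C5-H4 bond makes C5 the central carbon of an isopropyl group on O2. C4 keeps one hydrogen and carries a formal negative charge, and O2 carries a formal positive charge. One level throughout, B3LYP-D3(BJ)/def2-SVP, gas phase, geometries and harmonic frequencies included; in this class one molecule passes through the saddle point; each barrier is taken from the minimum at the reactant end of the path. No vibration is ever at rest; what all of them keep at absolute zero is the zero-point energy, and its change enters the barrier. With zero-point energy the barrier of this step reads 77.5 kcal/mol, in electronic energy 80.6 kcal/mol: they differ by the correction, -3.1 kcal/mol. In the 199 steps counted for this class the median correction is -4.3 kcal/mol, four in five from -5.3 kcal/mol to -3.2 kcal/mol; this step's correction lies over that range. For a further step of the class: its electronic barrier less 4.3 kcal/mol, margin 1.1 kcal/mol: enough in at least four of five counted steps. On this step the rule predicts 76.3 kcal/mol, the calculation finds 77.5 kcal/mol, 1.2 kcal/mol away, outside the margin.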